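`CO/[CH:6]=[CH:2]/[CH:7]=[CH2:1].O=C1C[C:4](=[CH2:5])C(=O)O1`

We begin with the ring that the reacting atoms form at the saddle point, six atoms in all, C1, C7, C2, C6, C4 and C5, in this step: `CO/[CH:6]=[CH:2]/[CH:7]=[CH2:1].O=C1C[C:4](=[CH2:5])C(=O)O1>>CO[C@H:6]1[CH:2]=[CH:7][CH2:1][CH2:5][C@@:4]12CC(=O)OC2=O`. The step drawn here, read from left to right, is a Diels-Alder reaction. The calculation classes this saddle point as exo.

Let us read the board from the left. In the first molecule, C6 carries the methoxy group and C1 is a methylene end. In the second molecule, C5 is a methylene end on C4, and C4 is a member of a five-membered ring that also holds two carbonyl groups. Two bonds form: C1-C5 and C6-C4. On the way to the product, C1-C7 drops to a single bond, C2-C6 drops to a single bond, C5-C4 drops to a single bond, and C7-C2 rises to a double bond.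

The saddle point and the minima on both sides are optimised at B3LYP-D3(BJ)/def2-SVP in the gas phase, and each other level here is a single point on those geometries. How high is the barrier at the geometry's own level? What do the other levels give for this saddle point, and for the reaction energy?

Energies are given in electronic energy at B3LYP-D3(BJ)/def2-SVP in the gas phase, unless something else is named, and a barrier is counted from the separated molecules. For the climb to the saddle point, the calculation gives a barrier of 3.6 kcal/mol in electronic energy above the separated molecules at B3LYP-D3(BJ)/def2-SVP in the gas phase. For the whole step we have a reaction energy of -42.3 kcal/mol in electronic energy between the separate, relaxed molecules of the two sides at B3LYP-D3(BJ)/def2-SVP in the gas phase.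

Now we change the basis set alone, which brings us to B3LYP-D3(BJ)/6-31G(d). What stands on the board there? We write down a barrier of 3.0 kcal/mol in electronic energy above the separated molecules at B3LYP-D3(BJ)/6-31G(d)//B3LYP-D3(BJ)/def2-SVP in the gas phase, and for the whole step a reaction energy of -42.0 kcal/mol in electronic energy between the separate, relaxed molecules of the two sides at B3LYP-D3(BJ)/6-31G(d)//B3LYP-D3(BJ)/def2-SVP in the gas phase. Going from B3LYP-D3(BJ)/def2-SVP to B3LYP-D3(BJ)/6-31G(d)//B3LYP-D3(BJ)/def2-SVP, in electronic energy in the gas phase, moves the barrier, counted from the separated molecules, by 0.6 kcal/mol, which counts as about the same.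

Next on the board is B3LYP/def2-SVP. This single point yields a barrier of 15.0 kcal/mol in electronic energy above the separated molecules at B3LYP/def2-SVP//B3LYP-D3(BJ)/def2-SVP in the gas phase, along with a reaction energy of -32.0 kcal/mol in electronic energy between the separate, relaxed molecules of the two sides at B3LYP/def2-SVP//B3LYP-D3(BJ)/def2-SVP in the gas phase. Going from B3LYP-D3(BJ)/def2-SVP to B3LYP/def2-SVP//B3LYP-D3(BJ)/def2-SVP, in electronic energy in the gas phase, raises the barrier, counted from the separated molecules, by 11.4 kcal/mol.

We turn the basis set over once again and arrive at B3LYP/6-31G(d). Here we note a barrier of 14.4 kcal/mol in electronic energy above the separated molecules at B3LYP/6-31G(d)//B3LYP-D3(BJ)/def2-SVP in the gas phase, and beside it a reaction energy of -31.7 kcal/mol in electronic energy between the separate, relaxed molecules of the two sides at B3LYP/6-31G(d)//B3LYP-D3(BJ)/def2-SVP in the gas phase. Going from B3LYP-D3(BJ)/def2-SVP to B3LYP/6-31G(d)//B3LYP-D3(BJ)/def2-SVP, in electronic energy in the gas phase, raises the barrier, counted from the separated molecules, by 10.8 kcal/mol.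

That leaves the last entry in our column. What stands there for these same structures? We find a barrier of 8.6 kcal/mol in electronic energy above the separated molecules at M06-2X/6-311+G(d,p)//B3LYP-D3(BJ)/def2-SVP in the gas phase, with a reaction energy of -45.3 kcal/mol in electronic energy between the separate, relaxed molecules of the two sides at M06-2X/6-311+G(d,p)//B3LYP-D3(BJ)/def2-SVP in the gas phase. Going from B3LYP-D3(BJ)/def2-SVP to M06-2X/6-311+G(d,p)//B3LYP-D3(BJ)/def2-SVP, in electronic energy in the gas phase, raises the barrier, counted from the separated molecules, by 5.1 kcal/mol.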